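`C[N:4]=[N+:9]=[N-:2].C[C:5](C1CC1)=[CH2:3]`

Take the ring of five reacting atoms at the saddle point, N4, N9, N2, C3 and C5, and find them in the reaction as drawn: `C[N:4]=[N+:9]=[N-:2].C[C:5](C1CC1)=[CH2:3]>>C[N:4]1[N:9]=[N:2][CH2:3][C@@:5]1(C)C1CC1`. The step drawn here, read from left to right, is a 1,3-dipolar cycloaddition of an azide to an alkene. What can you read off the structures? In the azide, N9 stands between N4, which carries the methyl group, and N2, the terminal nitrogen. N9 bears the formal positive charge and N2 the formal negative one. In the alkene, C3 is the methylene end, and C5 carries a methyl group and a cyclopropyl ring. What has to happen? Two new bonds form, N4-C5 and N2-C3. C5-C3 drops to a single bond, and so does N4-N9.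

Where do the structures behind the energies come from? The saddle point and the minima on both sides were optimised at B3LYP-D3(BJ)/def2-SVP in the gas phase. Every other level you meet here is a single point on those same structures. That leaves you two open questions. How high is the barrier? And how far does the number differ from one level to the next?

What follows is electronic energy at B3LYP-D3(BJ)/def2-SVP in the gas phase, with each barrier counted from the separated molecules, wherever nothing else is named. Your starting value for this step is a 13.7 kcal/mol barrier in electronic energy above the separated molecules at B3LYP-D3(BJ)/def2-SVP in the gas phase. The step as a whole comes with a reaction energy of -27.9 kcal/mol in electronic energy between the separate, relaxed molecules of the two sides at B3LYP-D3(BJ)/def2-SVP in the gas phase.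

Now keep the functional and change the basis set. What do you find there? This single point gives a 12.7 kcal/mol barrier in electronic energy above the separated molecules at B3LYP-D3(BJ)/6-31G(d)//B3LYP-D3(BJ)/def2-SVP in the gas phase. For the whole step you have a reaction energy of -29.2 kcal/mol in electronic energy between the separate, relaxed molecules of the two sides at B3LYP-D3(BJ)/6-31G(d)//B3LYP-D3(BJ)/def2-SVP in the gas phase. And the shift? With B3LYP-D3(BJ)/def2-SVP as the reference, B3LYP-D3(BJ)/6-31G(d)//B3LYP-D3(BJ)/def2-SVP moves the barrier, counted from the separated molecules, by no more than 1.0 kcal/mol, in electronic energy in the gas phase: the two values count as about the same.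

Next, keep that basis set and leave out the dispersion term. Here you meet a 20.5 kcal/mol barrier in electronic energy above the separated molecules at B3LYP/6-31G(d)//B3LYP-D3(BJ)/def2-SVP in the gas phase. The two ends of the step stand at a reaction energy of -21.2 kcal/mol in electronic energy between the separate, relaxed molecules of the two sides at B3LYP/6-31G(d)//B3LYP-D3(BJ)/def2-SVP in the gas phase. How large is the shift this time? With B3LYP-D3(BJ)/def2-SVP as the reference, B3LYP/6-31G(d)//B3LYP-D3(BJ)/def2-SVP gives a barrier, counted from the separated molecules, that is 6.8 kcal/mol higher, in electronic energy in the gas phase.

Now change functional and basis set at once. The single point there has a 17.3 kcal/mol barrier in electronic energy above the separated molecules at PBE0-D3(BJ)/def2-TZVP//B3LYP-D3(BJ)/def2-SVP in the gas phase. The whole step carries a reaction energy of -30.2 kcal/mol in electronic energy between the separate, relaxed molecules of the two sides at PBE0-D3(BJ)/def2-TZVP//B3LYP-D3(BJ)/def2-SVP in the gas phase. What is the shift? With B3LYP-D3(BJ)/def2-SVP as the reference, PBE0-D3(BJ)/def2-TZVP//B3LYP-D3(BJ)/def2-SVP gives a barrier, counted from the separated molecules, that is 3.6 kcal/mol higher, in electronic energy in the gas phase.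

The last single point returns to the basis set of the optimised structures and changes the functional. On the same structures you get a 17.6 kcal/mol barrier in electronic energy above the separated molecules at ωB97X-D/def2-SVP//B3LYP-D3(BJ)/def2-SVP in the gas phase. For the whole step you get a reaction energy of -35.3 kcal/mol in electronic energy between the separate, relaxed molecules of the two sides at ωB97X-D/def2-SVP//B3LYP-D3(BJ)/def2-SVP in the gas phase. And the final shift? With B3LYP-D3(BJ)/def2-SVP as the reference, ωB97X-D/def2-SVP//B3LYP-D3(BJ)/def2-SVP gives a barrier, counted from the separated molecules, that is 3.9 kcal/mol higher, in electronic energy in the gas phase.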